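Start with the groups at the reacting atoms, which you can read straight off the drawing: `C[C:4](C)=[C:1]=O.BrC=[C:5]=[O:9]>>C[C:4]1(C)[C:1](=O)[O:9]/[C:5]1=C\Br`. On the left stands `C[C:4](C)=[C:1]=O`, where C4 carries two methyl groups and is double-bonded to C1. What does C1 carry? Only an oxygen, doubly bonded, which has no label. Now take the partner, `[O:9]=[C:5]=CBr`. Here C5 is double-bonded to O9, and on its other side stands a carbon with one bromine and one hydrogen. Look closely at where the bromine is: it sits on the atom next to C5, and it is on none of the labelled atoms. So of the four reacting atoms, C4 is the one with substituents of its own, the two methyl groups. The step drawn here, read from left to right, is a [2+2] cycloaddition of two ketenes to a 4-alkylidene beta-lactone (the diketene type).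

Which bonds change, then? Two bonds form: C4-C5 and C1-O9. Nothing is marked as breaking outright. Instead, C4-C1 drops to a single bond, and C5-O9 drops to a single bond. Notice what each partner brings. The dimethyl ketene reacts through its carbon-carbon double bond, and the bromo ketene reacts through its carbon-oxygen double bond. The remaining double bond of each partner stays a double bond in the product.

What does the product look like? It has a four-membered ring. Walk round it with me: from C4 to C1, from C1 to O9, from O9 to C5, and from C5 back to C4. C4 is now a ring carbon, still carrying its two methyl groups. C1 is a ring carbon with its doubly bonded oxygen outside the ring. O9 is the ring oxygen, bonded to C1 and C5. And C5? It is a ring carbon too, double-bonded to the carbon outside the ring that carries the bromine and the hydrogen. That exocyclic double bond at C5 and the carbonyl group at C1 stand on the two neighbours of O9.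

At B3LYP-D3(BJ)/def2-SVP in the gas phase: electronic energies, counted from the complex of the two partners; a bond's progress is the share made of its change in Wiberg bond order between the path's two ends. The barrier comes to 14.6 kcal/mol, the reaction energy to -31.1 kcal/mol. At the saddle point C4-C5 measures 1.66 Å (bond order 0.70) and C1-O9 measures 2.44 Å (bond order 0.12). On the mean the two forming bonds have come 42% of their way at the saddle point; the 251 steps of its class computed alike show a median of 33%, eight of ten between 26% and 44%: this step lies inside that span. These steps split at their median reaction energy, -30.8 kcal/mol: the more downhill half has its saddle points at a median of 28%, the other half at 39%: in this class the bonds have come less far at the saddle points of the more downhill steps; this step is of the more downhill half. Three classes, computed alike and ordered by their median reaction energies, each with that median and, behind it, the median of how far the bonds have come at its saddle points: 46 steps of the kind a 1,3-dipolar cycloaddition of a nitrile ylide to an alkyne: -91.5 kcal/mol, 16%; this step's own class, 251 steps: -30.8 kcal/mol, 33%; 382 steps of the kind an azide-tetrazole ring closure: +0.9 kcal/mol, 36%. In 97 of every 100 steps of this step's class the bond that stands in C4-C5's place is further along at the saddle point than the one in C1-O9's, in 0 the other way round; in 3 the two are level or no call can be made; in this step C4-C5 is the further along. In this step's class the bonds have come within 11 points of the class's median in eight of ten or more of the steps: so much to allow for on a next step of the class; less far the more downhill that next step is. At the more reliable ωB97M-V/def2-TZVP the median reaction energy for the azide-tetrazole ring closure would be about -5 kcal/mol in place of +0.9 kcal/mol, so over half of the steps counted for it are downhill, not uphill.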